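Which groups sit on the reacting atoms? In `CC(=O)[C:5]#[N+:1][S-:6]` an acetyl group sits on C5: its carbonyl carbon is the only neighbour of C5 apart from N1. In `[N:4]#[C:8]c1ccc(OC(F)(F)F)cc1` a benzene ring sits on C8, and that ring carries a trifluoromethoxy group para to C8. The step as drawn is `CC(=O)[C:5]#[N+:1][S-:6].FC(F)(F)Oc1ccc([C:8]#[N:4])cc1>>CC(=O)[c:5]1[n:1][s:6][c:8](-c2ccc(OC(F)(F)F)cc2)[n:4]1`. As drawn, from left to right, this step is a 1,3-dipolar cycloaddition of a nitrile sulfide to a nitrile.

What does each molecule bring to the step? The nitrile sulfide is a chain of three atoms, C5, N1 and S6, with C5 joined to N1 by a triple bond and N1 joined to S6 by a single bond. The formal charges stand on this chain: plus on N1, minus on S6. C5 and S6 are its two ends. The nitrile brings one triple bond, N4-C8, and N4 is a terminal atom with no group on it.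

Which bonds change, and between which atoms? Two bonds form, each joining an end of the chain to an end of the triple bond: C5-N4 forms and S6-C8 forms. C5-N1 and N4-C8 are each drawn triple on the left and are no longer triple on the right. The nitrogen-sulfur bond of the chain remains, and the acetyl and trifluoromethoxy groups are drawn unchanged.

What is new in the product `CC(=O)[c:5]1[n:1][s:6][c:8](-c2ccc(OC(F)(F)F)cc2)[n:4]1`? A ring of five atoms, closed by the two new bonds, holds one sulfur, two nitrogen and two carbon atoms, and the formal charges are gone. C5 now bears the acetyl group, N1 and N4; C8 bears the benzene ring, S6 and N4.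

Geometries from B3LYP-D3(BJ)/def2-SVP; on them electronic energies in the gas phase, barriers from the separated molecules. +3.5 kcal/mol: by so much this step's barrier moves from B3LYP-D3(BJ)/def2-SVP, 2.6 kcal/mol, to B3LYP-D3(BJ)/def2-TZVP, 6.1 kcal/mol. For that change the class's median is +3.0 kcal/mol over 30 steps computed alike; eight of ten lie between +2.1 kcal/mol and +3.5 kcal/mol; this step lies at the upper edge of that span. For a next step of this class computed alike: add the class's median to the barrier at B3LYP-D3(BJ)/def2-SVP and allow for 0.9 kcal/mol: in eight of ten or more of these steps the sum lay that near the barrier at B3LYP-D3(BJ)/def2-TZVP. This step's own sum, 5.6 kcal/mol, misses its barrier at B3LYP-D3(BJ)/def2-TZVP by 0.5 kcal/mol: within the allowance; taken as it is, the barrier at B3LYP-D3(BJ)/def2-SVP misses that at B3LYP-D3(BJ)/def2-TZVP by 3.5 kcal/mol; this step is itself among the 30 steps counted.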